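The starting molecule is a five-membered cyclic urea: a carbonyl carbon held between two nitrogen atoms, each bearing a hydrogen, with two methylene groups closing the ring. The step as drawn is `O=[C:8]1[NH:6]C[CH2:4][NH:9]1>>[H][H].[H]/[N:9]=[CH:4]/C[N:6]=[C:8]=O`. Dihydrogen departs and the ring opens to a chain with an imine end and an isocyanate end: H6-H4 forms, while C4-H4, N6-H6 and C8-N9 break. In the calculation the product end of the path is one complex in which the product molecules lie side by side.

Reactant end of the path, transition state, product end: in that order, the Wiberg orders (IAO basis, at B3LYP-D3(BJ)/def2-SVP) of the bonds that change: H6-H4 0.00, 0.55, 1.00; C4-H4 0.94, 0.32, 0.00; C8-N9 1.11, 0.93, 0.04; N6-H6 0.90, 0.33, 0.00; C4-N9 1.01, 1.40, 1.99; C8-N6 1.11, 1.21, 1.93. C4-H4 joins a ring methylene carbon to one of its hydrogens, and C8-N9 joins the carbonyl carbon to the ring nitrogen next to that methylene group; at the transition state C4-H4, which breaks, has gone through 66% of its change in bond order, the most among the bonds that form or break, and C8-N9, which breaks, through 17%, the least.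

Atom by atom, the IAO charge, at B3LYP-D3(BJ)/def2-SVP, in e at the reactant end of the path, the transition state, the product end: H4 0.11, -0.08, -0.01; C4 -0.13, 0.02, 0.05; N9 -0.38, -0.27, -0.41; C8 0.49, 0.47, 0.51; N6 -0.38, -0.41, -0.33; H6 0.27, 0.11, 0.00. N9 is the ring nitrogen that ends as the imine nitrogen of the open chain, still carrying its own hydrogen, and of the three places it is at the transition state that N9 is most positive: by 0.11 e against the reactant end of the path, by 0.14 e against the product end. H4 is the hydrogen that leaves the methylene carbon for the dihydrogen molecule; among the named atoms H4 has become more negative by 0.19 e on the way to the transition state, more than any other. C4, the carbon it leaves, stands between N9 and the other methylene group of the ring and becomes the imine carbon; on the way to the transition state C4 has become more positive by 0.15 e: the largest such shift among the named atoms.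

Reactant end of the path, transition state, product end: in that order, the sum of the Wiberg orders of the changing bonds that end at one atom: N9 (C8-N9 and C4-N9): 2.12, 2.33, 2.03, the transition state's the highest of the three; H4 (H6-H4 and C4-H4): 0.94, 0.87, 1.00, the transition state's neither the lowest nor the highest of the three by as much as 0.10; C4 (C4-H4 and C4-N9): 1.95, 1.72, 1.99, the transition state's the lowest of the three. Where a labelled nitrogen or oxygen atom with two or more changing bonds is more positive at the transition state than at either end of the path, the sum of these bonds' orders is highest at the transition state, by 0.10 or more against both ends, in 97 of every 100 such atoms in the steps computed for this set as this one was, neither highest nor lowest by that much in 2, and lowest in 1; N9 belongs to the 97 with the highest sum at the transition state.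

For this loss of dihydrogen through a ring of six reacting atoms, with the cyclic urea opening in the same step, the computed path has a 90.7 kcal/mol barrier in electronic energy above the minimum at the reactant end of the path at ωB97M-V/def2-TZVP//B3LYP-D3(BJ)/def2-SVP in the gas phase.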